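How high is the barrier for the step `C[C@@:8](C=O)([CH3:2])[N+:1](C)(C)[O-:3]>>C[C:8](C=O)=[CH2:2].C[N:1](C)[OH:3]`, and what does its transition state look like?

The forecaster could see the structures, the bonds that change, the level and the medium. What it could not see was any energy, distance, bond order or charge from the calculation. As drawn, the reactant `C[C:8]([CH3:2])(C=O)[N+:1](C)(C)[O-:3]` has a positive formal charge on N1 and a negative one on O3. N1 is bonded to C8, and C8 also bears a formyl group and two methyl groups, one of which is C2 with its hydrogen H2. In the step H2-O3 forms, H2-C2 and C8-N1 break, and C2-C8 rises to a double bond. C8 keeps its formyl group and its other methyl group, and N1 keeps its two methyl groups and O3. The products are the enal `C=C(C)C=O` and the hydroxylamine `CN(C)O`.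

The forecaster reasoned that O3 would serve as an internal base. It expected O3 to pluck H2 from C2 with C8-N1 breaking in concert. The forecaster judged that the full substitution at C8 would push the barrier down. It also expected conjugation of the formyl group with the developing double bond to stabilise the transition state a little further. It expected both effects to bring the barrier below that of a plain alkyl amine oxide. The forecaster thought that the cost of breaking a carbon-hydrogen bond would still work against them. From these considerations it guessed a value for the barrier. For the geometry the forecaster assumed a fairly synchronous event. H2 was expected to sit somewhat closer to C2 than to O3. The forecaster expected C8-N1 to be stretched well beyond its normal length but not fully severed. Overall it expected the transition state to stand centrally between reactant and products.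

Take the energy first. What follows is free energy (harmonic, 1 M) at ωB97M-V/def2-TZVP on geometries from B3LYP-D3(BJ)/def2-SVP in the gas phase wherever nothing else is named, with each barrier counted from the minimum at the reactant end of the path. The calculation gives the step a 17.6 kcal/mol barrier in free energy (harmonic, 1 M) above the minimum at the reactant end of the path at ωB97M-V/def2-TZVP//B3LYP-D3(BJ)/def2-SVP in the gas phase. The blind forecast of 25.0 kcal/mol for the barrier in free energy (harmonic, 1 M) above the minimum at the reactant end of the path at ωB97M-V/def2-TZVP//B3LYP-D3(BJ)/def2-SVP in the gas phase was 7.4 kcal/mol too high. For the step as a whole it has a -11.2 kcal/mol reaction energy in free energy (harmonic, 1 M) between the minima at the two ends of the path at ωB97M-V/def2-TZVP//B3LYP-D3(BJ)/def2-SVP in the gas phase.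

Next comes the geometry, beginning with the hydrogen in transit. On the carbon side the computed structures have an H2-C2 distance of 1.10 Å at the reactant end of the path and an H2-C2 distance of 1.25 Å at the transition state. On the oxygen side the path has an H2-O3 distance of 0.98 Å at the product end of the path and an H2-O3 distance of 1.37 Å at the transition state. The forecast of 1.25 Å for H2-O3 was 0.12 Å too short, which counts as a hit. Now the bond to nitrogen. The optimised structures have a C8-N1 distance of 1.65 Å at the reactant end of the path and a C8-N1 distance of 2.37 Å at the transition state. The forecast of 2.15 Å for C8-N1 was 0.22 Å too short.

The saddle point carries a single imaginary frequency of 566i cm-1. Along that mode, H2-O3 makes up 66% of the stretching of the three forming and breaking bonds in the imaginary mode, while H2-C2 makes up 33% of the stretching of the three forming and breaking bonds in the imaginary mode and C8-N1 makes up 1% of the stretching of the three forming and breaking bonds in the imaginary mode.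

By bond order is meant the Wiberg bond order in the IAO basis, by charge the IAO charge, at B3LYP-D3(BJ)/def2-SVP. With those measures the last question is how far each bond has come. The saddle point has a bond order of 0.33 for H2-O3 at the transition state, a bond order of 0.57 for H2-C2 and a bond order of 0.26 for C8-N1. The link between the two carbons shows a bond order of 1.28 for C2-C8. The formally charged oxygen shows O3 with a charge of -0.65 e at the reactant end of the path and O3 with a charge of -0.44 e at the transition state. Its neighbour on the nitrogen side shows N1 with a charge of 0.28 e at the reactant end of the path and N1 with a charge of 0.11 e at the transition state. In terms of progress, H2-O3 has made 38% of its change in bond order, H2-C2 has made 40% of its change in bond order and C8-N1 has made 67% of its change in bond order. At the transition state, H2-C2 and H2-O3 are about equally far along, and at the transition state, C8-N1 is further along than H2-O3. The step is therefore less synchronous than the forecaster assumed. On average the three forming and breaking bonds stand at 48% of their change in bond order at the transition state. The blind forecast that the transition state would be central holds: this is a central transition state.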